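The reactant `CN(C)C(=O)[C:9]1=[CH:7][CH:1]=[CH:4][C@H:8]1[SiH:6](C)C` carries its dimethylsilyl group on C8, the one saturated carbon of a five-membered ring, and C8 keeps a hydrogen as well. Two ring carbons flank C8. C9 bears the dimethylamide group and a double bond to C7, while C4 bears only a hydrogen and a double bond to C1. A single bond between C1 and C7 completes the ring. Two neighbouring ring carbons are open to the silicon.

Path 2 is drawn as `CN(C)C(=O)[C:9]1=[CH:7][CH:1]=[CH:4][C@H:8]1[SiH:6](C)C>>CN(C)C(=O)[C@:9]1([SiH:6](C)C)[CH:7]=[CH:1][CH:4]=[CH:8]1`. Si6-C8 breaks and Si6-C9 forms, and C9 ends with the silyl and amide groups on one saturated carbon. C8-C4 gains double-bond character, C7-C1 rises to a double bond, C9-C7 drops to a single bond and C1-C4 drops to a single bond. Path 1 is drawn as `CN(C)C(=O)[C:9]1=[CH:7][CH:1]=[CH:4][C@@H:8]1[SiH:6](C)C>>CN(C)C(=O)[C:9]1=[CH:8][C@@H:4]([SiH:6](C)C)[CH:1]=[CH:7]1`. This drawing starts from the mirror image of the reactant drawn above, but either enantiomer can take either path. Si6-C8 breaks here too and Si6-C4 forms, and C4 ends with the silyl group and a hydrogen. C8-C9 gains double-bond character, C1-C7 rises to a double bond, C4-C1 drops to a single bond and C7-C9 drops to a single bond. The amide group stays on a doubly bonded ring carbon.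

The forecaster reasoned that a silicon bridging C8 and C9 would pass close to the amide carbonyl and its two methyl groups. The bridge from C8 to C4 should face only a ring hydrogen. The forecaster argued that the transition state of path 2 would lose part of the stabilisation from conjugation of the amide with the diene, since C9 would already be partly saturated there. It expected the amide on path 1 to remain on a trigonal carbon throughout. The forecaster expected that path 1 would have the lower barrier, and it guessed a figure for the gap.

What follows is electronic energy at ωB97M-V/def2-TZVP on geometries from B3LYP-D3(BJ)/def2-SVP in the gas phase wherever nothing else is named, with each barrier counted from the reactant at its lowest located minimum. The blind forecast that path 1 would have the lower barrier holds: the barrier in electronic energy above the reactant at its lowest located minimum at ωB97M-V/def2-TZVP//B3LYP-D3(BJ)/def2-SVP in the gas phase on path 1, 13.2 kcal/mol, is lower than that on path 2, 14.8 kcal/mol. On the size of the gap, the blind forecast of 4.0 kcal/mol for the gap by which path 1 would lie below the other, both barriers taken in electronic energy above the reactant at its lowest located minimum at ωB97M-V/def2-TZVP//B3LYP-D3(BJ)/def2-SVP in the gas phase, came out 2.4 kcal/mol too large. Path 1 is favoured over path 2, of the paths computed, and the barrier in electronic energy above the reactant at its lowest located minimum at ωB97M-V/def2-TZVP//B3LYP-D3(BJ)/def2-SVP in the gas phase of path 2 lies 1.6 kcal/mol above that of path 1.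

How far have the bonds moved at the saddle points? Bond orders are Wiberg bond orders in the IAO basis and charges are IAO charges, at B3LYP-D3(BJ)/def2-SVP. The transition state is central in both paths. The new bond to silicon can be followed on each path. On path 1, Si6-C4 has covered 49% of the way to its product bond order at the transition state of path 1, and at the transition state of path 1, Si6-C8 and Si6-C4 are about equally far along. On path 2, Si6-C9 has covered 47% of the way to its product bond order at the transition state of path 2. The bond that breaks is common to the two paths, and the two paths are about the same in the share of its change in bond order that Si6-C8 has made, the charge on Si6 and the charge on C8, all at the transition state.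

The paths part at the carbon that receives the silicon. The two saddle points carry C4 with a charge of -0.23 e at the transition state of path 1 and C9 with a charge of -0.15 e at the transition state of path 2.

The two products differ in where the silyl group stands, on the amide carbon or on C4. For the two steps as a whole, the reaction energy in electronic energy between the separate, relaxed molecules of the two sides at ωB97M-V/def2-TZVP//B3LYP-D3(BJ)/def2-SVP in the gas phase on path 1, 2.2 kcal/mol, and that on path 2, 1.8 kcal/mol, are about the same. Last come the barriers at the level that supplied the geometries: the barrier in electronic energy above the reactant at its lowest located minimum at B3LYP-D3(BJ)/def2-SVP in the gas phase on path 2, 17.3 kcal/mol, is higher than that on path 1, 15.5 kcal/mol.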